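What barrier does this step have, and where does it stand among the steps of its class? The step is drawn as `O=[C:2]=[CH:7]/[CH:9]=[CH:4]\[CH:6]=[CH:8]\C1CCCC1>>O=[C:2]1[CH:7]=[CH:9][CH:4]=[CH:6][C@H:8]1C1CCCC1`: a cyclopentyl group and one hydrogen sit on C8, and C2, at the other end of the chain, bears a doubly bonded oxygen. As drawn, from left to right, this step is a six-electron ring closure of a dienylketene to a cyclohexa-2,4-dienone. In the reactant the chain runs from the ketene carbon C2 through C7, C9, C4 and C6 to C8. Its double bonds are C2-C7, C9-C4 and C6-C8, and its single bonds are C7-C9 and C4-C6. Each of C7, C9, C4 and C6 bears one hydrogen, and C7 and C6 stand cis across C9-C4. The new bond C2-C8 forms between the two ends of the chain. C2-C7, C9-C4 and C6-C8 each drop to a single bond, and C7-C9 and C4-C6 each rise to a double bond. The product holds a new six-membered carbon ring, in which C2 is a ketone carbon and C8 now bears C2, C6, the cyclopentyl group and one hydrogen, as a stereocentre. Both barriers are electronic energies in the gas phase, counted from the minimum at the reactant end of the path, on geometries from B3LYP-D3(BJ)/def2-SVP. This step's barrier is 5.4 kcal/mol at B3LYP-D3(BJ)/def2-SVP and 6.6 kcal/mol at B3LYP-D3(BJ)/def2-TZVP: it moves by +1.2 kcal/mol. That move has a median of +1.0 kcal/mol in its class (62 steps computed alike) and runs from +0.8 kcal/mol to +1.2 kcal/mol in eight of ten: this step lies at the upper edge of that span. Add the class's median to a barrier at B3LYP-D3(BJ)/def2-SVP: in eight of ten or more of these steps the sum lay within 0.2 kcal/mol of the barrier at B3LYP-D3(BJ)/def2-TZVP; on a next step of the class allow for as much. With nothing added this step's barriers at B3LYP-D3(BJ)/def2-SVP and at B3LYP-D3(BJ)/def2-TZVP lie 1.2 kcal/mol apart; with the median added the sum reads 6.4 kcal/mol and misses by 0.2 kcal/mol: within the allowance. The 62 steps counted include this step.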